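The 3-pyridyl member: `C[C@@H:7]1[S:5][CH:1]=[C:9]1c1cccnc1>>C/[CH:7]=[C:9](\c1cccnc1)[CH:1]=[S:5]`. The 2-furyl member: `C[C@H:7]1[S:5][CH:1]=[C:9]1c1ccco1>>C/[CH:7]=[C:9](\c1ccco1)[CH:1]=[S:5]`. The two reactions shown share their class: either one, taken from left to right as drawn, is a four-electron ring opening of a 2H-thiete.

Both members are built on the same four atoms, S5, C1, C9 and C7, with a methyl group on C7. On the left-hand side of each reaction these atoms form a four-membered ring: S5 is bonded to C1 and C7, C1 is double-bonded to C9, and C9 is bonded to C7. On the right-hand side they form an open chain, with S5 at one end and the methyl group on C7 at the other. S5-C7 breaks. S5-C1 rises to a double bond, C9-C7 rises to a double bond, and C1-C9 drops to a single bond. The group that is changed is the ring substituent on C9. It sits on C9 on both sides, and C9 is an atom whose bonds change; C1 and C7 are its neighbours, and S5 is two bonds from C9. In the 3-pyridyl member the group is a six-membered ring with one nitrogen, bound to C9 through a carbon two bonds from that nitrogen. In the 2-furyl member it is a five-membered ring with one oxygen, bound to C9 through the carbon next to that oxygen.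

One definition serves both members: right-hand side less left-hand side, taken between the reactant and the product, each at its lowest located minimum; gas phase and electronic energy are common to the four reaction energies; which member has the lower, that is the more negative, reaction energy is said only for differences above 1.0 kcal/mol; at neither level is a structure relaxed again: reactants and products stand as optimised at B3LYP-D3(BJ)/def2-SVP. The 3-pyridyl member's reaction energy at B3LYP-D3(BJ)/def2-SVP amounts to -4.5 kcal/mol, the 2-furyl member's to -4.2 kcal/mol; the two differ by 0.3 kcal/mol: too close to call. At B3LYP-D3(BJ)/def2-TZVP the 3-pyridyl member shows a reaction energy of -4.5 kcal/mol, the 2-furyl member one of -2.9 kcal/mol, so that the 3-pyridyl member lies 1.6 kcal/mol lower. Run the 2-furyl member's reaction forwards and the 3-pyridyl member's backwards, on paper: the energy of that exchange is the 2-furyl member's reaction energy less the 3-pyridyl member's. From B3LYP-D3(BJ)/def2-SVP to B3LYP-D3(BJ)/def2-TZVP, 0.0 kcal/mol is the shift of the 3-pyridyl member's reaction energy and +1.3 kcal/mol that of the 2-furyl member's; the difference between the two changes by 1.3 kcal/mol, from +0.3 kcal/mol to +1.6 kcal/mol. For 54 counted pairs from 45 reactions of the class, the median shift of a reaction energy is 0.4 kcal/mol in size, the median change of a difference 0.5 kcal/mol; eight in ten differences change by 1.2 kcal/mol or less; ranking is possible at B3LYP-D3(BJ)/def2-SVP for 40 pairs: at B3LYP-D3(BJ)/def2-TZVP the ranking comes out the same in 38, opposite in none, too close to call in 2; the pairs counted for the class include this pair. For a pair of the class that was not counted, take the difference at B3LYP-D3(BJ)/def2-TZVP to be its value at B3LYP-D3(BJ)/def2-SVP: within 1.2 kcal/mol of that value eight times out of ten; of the 40 ranked pairs the ranking survives in 38; for a single reaction energy the median shift, 0.4 kcal/mol, is not above the 0.5 kcal/mol by which a difference changes; what is measured is the change of level, not the error of either level. This pair: a change of 1.3 kcal/mol in the difference, outside the 1.2 kcal/mol that covers eight pairs in ten; the call is too close at B3LYP-D3(BJ)/def2-SVP; at B3LYP-D3(BJ)/def2-TZVP the lower reaction energy belongs to the 3-pyridyl member.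

How often such an estimate holds was counted on some computed cases of the class; for further cases it may hold less often.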